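The ring of `C[c:10]1[n:11][cH:8][cH:9][n:6][n:1]1` carries a methyl group on C10 and a hydrogen on C9. Its partner in the methylthio member, `[CH2:2]=[C:3](C)SC`, has a methylene end, C2, and bears a methyl group and a methylthio group on C3. In the methyl member, `[CH2:2]=[C:3](C)C`, C3 bears two methyl groups. Two bonds form, C10-C3 and C9-C2, and C2 and C3 end up as a two-carbon bridge between C9 and C10. The drawn product has a double bond between N1 and N6 and another between N11 and C8, and the C2-C3 double bond has become a single bond. The one group that differs therefore stands directly on an atom that gains a bond, and that bond ends at the methyl-bearing C10.

The forecaster reasoned that the ring with its three nitrogens would act as the diene and the alkene as the dienophile. It reasoned that the barrier would depend mainly on how high the occupied frontier orbital of the alkene sat. A sulfur lone pair in conjugation with the double bond was thought to push that orbital up further than a methyl group would. The forecaster judged that the pairing of C2 with C9 would give back some of this gain, but that the donor effect of sulfur should outweigh it. The forecaster concluded that the methylthio member would have the lower barrier by a clear gap.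

Unless something else is named, an energy here is an electronic energy at ωB97M-V/def2-TZVP on geometries from B3LYP-D3(BJ)/def2-SVP in the gas phase, and a barrier is counted from the separated molecules. On the order of the two barriers, the blind forecast that the methylthio member would have the lower barrier does not hold: the barrier in electronic energy above the separated molecules at ωB97M-V/def2-TZVP//B3LYP-D3(BJ)/def2-SVP in the gas phase for the methyl member, 23.1 kcal/mol, is lower than that for the methylthio member, 24.4 kcal/mol. The blind forecast of 3.0 kcal/mol for the gap by which the methylthio member would lie below the other, both barriers taken in electronic energy above the separated molecules at ωB97M-V/def2-TZVP//B3LYP-D3(BJ)/def2-SVP in the gas phase, came out 4.3 kcal/mol too large. Between the two members, the calculation finds that the barrier in electronic energy above the separated molecules at ωB97M-V/def2-TZVP//B3LYP-D3(BJ)/def2-SVP in the gas phase of the methylthio member lies 1.3 kcal/mol above that of the methyl member.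

For the transition states themselves, charges are IAO charges and bond orders are Wiberg bond orders in the IAO basis, at B3LYP-D3(BJ)/def2-SVP. The transition state is central in both members. The group that was changed stands on C3. The next bond to ask about is therefore the one that ends there. C10-C3 at the transition state of the methyl member, 2.34 Å, is shorter than that bond at the transition state of the methylthio member, 2.49 Å. The other new bond, C9-C2, forms at the methylene end, next to C3. C9-C2 at the transition state of the methyl member, 2.00 Å, is longer than that bond at the transition state of the methylthio member, 1.91 Å. Within the methyl member, C10-C3 at the transition state of the methyl member, 2.34 Å, is longer than C9-C2, 2.00 Å. Within the methylthio member, C10-C3 at the transition state of the methylthio member, 2.49 Å, is longer than C9-C2, 1.91 Å. In that same structure, at the transition state of the methylthio member, C10-C3 is less advanced than C9-C2.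

The charges come next, beginning at the carbon that holds the group. In the optimised structures, the charge on C3 at the transition state of the methylthio member, -0.08 e, is more negative than that at the transition state of the methyl member, 0.05 e. At the remaining carbons, the two members are about the same in the charge on C10, the charge on C9 and the charge on C2, all at the transition state.

The step ends at `CS[C@]1(C)C[C@H]2C=N[C@]1(C)N=N2` and `CC1(C)C[C@@H]2C=N[C@@]1(C)N=N2`. For these two products, the reaction energy in electronic energy between the separate, relaxed molecules of the two sides at ωB97M-V/def2-TZVP//B3LYP-D3(BJ)/def2-SVP in the gas phase for the methyl member, -15.6 kcal/mol, is lower than that for the methylthio member, -12.8 kcal/mol. For comparison, the barrier in electronic energy above the separated molecules at B3LYP-D3(BJ)/def2-SVP in the gas phase for the methylthio member, 17.4 kcal/mol, is lower than that for the methyl member, 18.7 kcal/mol.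

Does the C9-C2 distance at the transition state go along with the barrier in this pair?

In this pair the lower barrier in electronic energy above the separated molecules at ωB97M-V/def2-TZVP//B3LYP-D3(BJ)/def2-SVP in the gas phase goes with the longer C9-C2 distance at the transition state.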